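Around the reacting atoms, the groups can be read directly from the structures. In isoprene, `C[C:6]([CH:7]=[CH2:4])=[CH2:2]`, C2 and C4 are methylene ends without a substituent. C6, next to C2, bears the methyl group, and C7, next to C4, bears one hydrogen. The four-carbon chain runs C2, C6, C7, C4, with a double bond at each end and a single bond in the middle. In nitrosomethane, `C[N:3]=[O:1]`, N3 bears a methyl group and is doubly bonded to O1, which bears no group.

The two molecules join in one step, and each end of the carbon chain finds a partner. C4-N3 forms between a methylene end and the nitrogen, and C2-O1 forms between the other methylene end and the oxygen. Within the carbon chain, C4-C7 drops to a single bond, C6-C2 drops to a single bond, and C7-C6 rises to a double bond. N3-O1 drops to a single bond. No bond breaks.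

The product is `C[C:6]1=[CH:7][CH2:4][N:3](C)[O:1][CH2:2]1`, a ring of six atoms that runs O1, N3, C4, C7, C6, C2 and closes back to O1. The nitrogen and the oxygen stay neighbours in this ring. The methyl group on N3 remains there, on a ring nitrogen flanked by O1 and the methylene C4. The methyl group of isoprene remains on C6, which now carries the ring's one carbon-carbon double bond, shared with C7. C7 keeps its hydrogen. The methylene C2 stands between C6 and O1, so the oxygen is attached to the end next to the methyl-bearing carbon.

For this reaction's class there is a card, counted over 54 reactions that we computed ourselves; as drawn, each is a hetero-Diels-Alder reaction of a diene with a heterodienophile, and each has a path that joins its two ends; all of them are computed here along the path that takes the exo approach, form pairings other than those of a cyclopentadiene, a furan, butadiene or a 1-substituted open-chain diene with an aliphatic aldehyde, and have 7 to 10 non-hydrogen atoms in all. The level is ωB97M-V/def2-TZVP//B3LYP-D3(BJ)/def2-SVP in the gas phase, the energies are electronic, and a barrier counts from the separated molecules. On the card the middle eight tenths of the barriers run from 19.9 kcal/mol to 29.4 kcal/mol, around a median of 22.3 kcal/mol. The card's test on itself: each member is left out in turn and given the median of the others; the mean absolute error is 2.8 kcal/mol, and 52% of the estimates lie within two kcal/mol. For this reaction the estimate, the median of the other members, is 22.3 kcal/mol. Calculated, the barrier is 22.5 kcal/mol. Against the card's middle eight tenths this barrier lies inside the span. The estimate missed by 0.2 kcal/mol, too low; that is smaller than the card's mean error of 2.8 kcal/mol. At the saddle point, C4-N3 measures 1.74 Å to 2.08 Å in eight of ten of the card's reactions, 1.95 Å by the card's estimate and 1.95 Å in the calculation; C2-O1 measures 2.00 Å to 2.30 Å in eight of ten of the card's reactions, 2.19 Å by the card's estimate and 2.25 Å in the calculation. Judged by how far the bond changes have come, the transition state is early.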